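`[Pd:2]<-1([c:6]2c3c(N)ccnc3n([C@@H]3O[C@@H]([C@@](C#C)(O)[C@H]3O)CO)c2)(<-[C:5]2N(c3c(cccc3C)C)C=CN2c2c(C)cccc2C)(<-[CH:4](=[CH2:1]1)C#N)[Br:3]`

The organic partner is a fused pair of pyrrole and pyridine rings, bound to palladium Pd2 through the pyrrole carbon C6. The pyridine ring carries an amino group, and the pyrrole nitrogen carries a five-membered oxygen ring with ethynyl, hydroxyl and hydroxymethyl groups. The step is `[Pd:2]<-1([c:6]2c3c(N)ccnc3n([C@@H]3O[C@@H]([C@@](C#C)(O)[C@H]3O)CO)c2)(<-[C:5]2N(c3c(cccc3C)C)C=CN2c2c(C)cccc2C)(<-[CH:4](=[CH2:1]1)C#N)[Br:3]>>[Pd:2]<-1<-2([Br:3])([C@H:4](C#N)[CH2:1][c:6]13c1c(N)ccnc1n([C@H]1[C@@H]([C@]([C@@H](CO)O1)(C#C)O)O)[cH]32)<-[C:5]1N(C=CN1c1c(cccc1C)C)c1c(cccc1C)C`. An arrow in the drawing marks a ligand atom that lends electrons to the metal, and arrows from neighbouring carbons stand for one side-on hold. At the start Pd2 bears a dixylyl imidazolylidene carbene and bromide, and the metal also holds acrylonitrile side-on through C4 and C1, with the nitrile on C4. The drawing shows an insertion of an alkene into a bond between palladium and an aryl carbon. As drawn, C6-C1 forms, Pd2-C1 breaks and Pd2-C6 loosens. A neural network potential named OrbMol v2 gave both energies and geometries. On Pd2, C6 lies opposite Br3 at the start and C4 opposite C5 at the end, and no rearranged form was computed. This is one step of the cycle, from a complex taken as formed. The alkene starts near the plane of the other ligands, so no turn from an upright form is in the barrier.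

The forecaster saw the structures, the type of step, the method and a remark on the start, and no number. The forecaster began from a neutral square-planar complex with the aryl carbon C6 opposite bromide, which placed the alkene opposite the carbene and cis to C6, and it judged that the alkene needed little rotation before migration, which removed a usual cost. It reasoned that the migrating carbon belonged to an electron-rich fused pyrrole and was ready to move because its π system could stay in contact with the metal throughout. The forecaster reasoned that the nitrile lowered the acceptor orbital of the electron-poor alkene and made the terminal carbon C1 its electrophilic end, so it judged attack by C6 at C1 well matched, with palladium ending on C4, where the nitrile stabilised the metal-carbon bond. Neutral bromide complexes were taken to insert less easily than cationic ones, yet this polarity match was held to offset that, while strong back-donation into the acceptor alkene stabilised the start enough to keep the barrier from being very low. It reasoned that the step traded an alkene π bond and a metal-aryl bond for a carbon-carbon σ bond and a metal-alkyl bond, and that side-on contact with the pyrrole ring partly refilled the vacated site, and it expected a clearly downhill step, though the alkyl opposite the strongly donating carbene limited the gain. The saddle point was placed fairly early to middling, with the aryl only slightly stretched from the metal, as it kept its contact while migrating.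

OrbMol v2 imitates ωB97M-V/def2-TZVPD, and a small network trained at this level on similar steps corrected the electronic energies. The electronic energies hold no zero-point energy. Gas-phase electronic energy is meant, counted from the starting form. The path crosses a 9.0 kcal/mol barrier. The path was followed from one starting conformer. The step ends 11.3 kcal/mol below its start, which leaves an activation barrier of 20.3 kcal/mol for the way back. For the barrier the guess stood at 14.0 kcal/mol, 5.0 kcal/mol too high, and on the end minus the start the forecaster gave -13.0 kcal/mol, which is 1.7 kcal/mol too low. Along the path, C6-C1 moves from 2.69 Å through 2.02 Å at the top of the barrier to 1.51 Å, and C4-C1 moves from 1.36 Å through 1.42 Å at the top of the barrier to 1.52 Å. The forecast of 2.05 Å for C6-C1 at the transition state was 0.03 Å too long. Pd2-C6 goes from 2.02 Å in the starting form to 2.06 Å at the top of the barrier, and the guess of 2.11 Å for Pd2-C6 in the transition structure lay 0.05 Å too long. Pd2-C1 passes from 2.34 Å through 2.39 Å at the top of the barrier to 2.76 Å, and Pd2-C4 is 2.15 Å at the top of the barrier and 2.07 Å in the final form. Pd2-C5 reads 2.04 Å at the top of the barrier, against 2.01 Å in the starting form and 2.13 Å in the final form. Pd2-Br3 passes from 2.52 Å in the starting form to 2.47 Å at the top of the barrier and to 2.43 Å in the final form, and the angle C5-Pd2-Br3 is 90° in the starting form, 91° at the top of the barrier and 89° in the final form. The ring that moved stays on Pd2 at the end, side-on through C6 and its neighbour.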